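Which bonds change in `COC(=O)[C:3](=[CH2:7])[CH2:8][O:5][S@:1](=O)c1ccccc1>>COC(=O)[C:3]([CH2:7][S:1](=O)(c1ccccc1)=[O:5])=[CH2:8]`, and what does each reacting atom carry?

C7-S1 has to be made and C8-O5 has to be broken. As drawn, from left to right, this step is a [2,3] rearrangement of an allyl sulfinate to an allyl sulfone.

Let us read the reactant along its labelled atoms. C3 is an alkene carbon: it carries the methyl ester group through that group's carbonyl carbon, it is doubly bonded to the terminal methylene carbon C7, and it is singly bonded to the methylene carbon C8. C8 carries O5, an oxygen with two single bonds, one to C8 and one to S1. S1 is the sulfur of the sulfinate: besides O5 it bears a phenyl ring and a second oxygen, drawn with a double bond, and the drawing gives S1 a defined configuration. The reacting atoms are S1, O5, C8, C3 and C7; in the reactant they make an open chain with S1 and C7 at its ends. At the saddle point they form a ring of five atoms. Three drawn bonds change their order: C7-C3 drops to a single bond, C3-C8 rises to a double bond, and O5-S1 rises to a double bond. The product is new in two places: S1 now bears C7 and two doubly bonded oxygens, and C8 is the terminal methylene on C3.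

The two barriers told here count from the reactant at its lowest located minimum; in this class one molecule passes through the saddle point; all at B3LYP-D3(BJ)/def2-SVP in the gas phase, the geometries and harmonic frequencies too. No vibration is ever at rest; what all of them keep at absolute zero is the zero-point energy, and its change enters the barrier. A barrier of 32.9 kcal/mol with zero-point energy stands beside this step's electronic barrier of 34.0 kcal/mol: the correction is -1.1 kcal/mol. The class is counted over 98 steps: their median correction is -1.2 kcal/mol, and four in five of them fall between -1.5 kcal/mol and -0.9 kcal/mol; the step told here lies inside that range. Take 1.2 kcal/mol off a further step's electronic barrier to estimate its barrier with zero-point energy; of the class's counted steps at least four in five lay within the margin, 0.3 kcal/mol. Applied here the rule yields 32.8 kcal/mol, the calculation 32.9 kcal/mol; that leaves 0.1 kcal/mol, which is inside the margin.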